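In the reactant `C=[C:6]([N:1]=[C:5](C)C)[OH:3]` the carbon C6 carries three things: a terminal methylene group, the hydroxyl oxygen O3, and the nitrogen N1. N1 is doubly bonded to C5, and C5 bears two methyl groups. In the product `C=[C:6]=[N:1][C:5](C)(C)[OH:3]` the hydroxyl group sits on C5 beside the two methyl groups, and C6 stands between the methylene carbon and N1 with a double bond on each side.

Which bonds have to change? C5-O3 forms and C6-O3 breaks. As drawn, C5-N1 drops to a single bond and C6-N1 rises to a double bond. The hydroxyl group keeps its hydrogen throughout. The reacting atoms C6, N1, C5 and O3 form a ring of four atoms at the transition state.

What would one expect from these structures alone? The forecaster reasoned that so tight a ring would force N1 and C6 out of their usual geometry, so that the barrier should be high. It thought that a lone pair on O3 could reach for C5 while the old bond to C6 loosened, which should ease the shift somewhat. The forecaster judged that the two methyl groups would make C5 a poorer target, and that turning the methylene end into a cumulated system would cost further energy. The forecaster pictured the oxygen as shared between the two carbons at the saddle point, so that neither bond would run in front of the other. It reasoned that the product might be the poorer in stability, yet it guessed a central transition state. It expected a single stage with no intermediate.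

Two conventions come before any number. For the energies, energies are given in electronic energy at B3LYP-D3(BJ)/def2-SVP in the gas phase, unless something else is named, and a barrier is counted from the minimum at the reactant end of the path. For the bonding, bond orders are Wiberg bond orders in the IAO basis and charges are IAO charges.

Where does the oxygen stand in the middle of the stretch? There is O3 to look at, between its two carbons: at 50% of the stretch of the path in which the bonds change the electronic energy at B3LYP-D3(BJ)/def2-SVP in the gas phase is 59.1 kcal/mol above the minimum at the reactant end of the path, with C5-O3 at 1.76 Å (bond order 0.53), C6-O3 at 1.59 Å (0.70).

How high is the top of the path? The calculation finds a barrier in electronic energy above the minimum at the reactant end of the path at B3LYP-D3(BJ)/def2-SVP in the gas phase that comes to 59.3 kcal/mol. On the same geometries, the second method yields a barrier in electronic energy above the minimum at the reactant end of the path at ωB97M-V/def2-TZVP//B3LYP-D3(BJ)/def2-SVP in the gas phase that comes to 56.3 kcal/mol. The blind forecast of 40.0 kcal/mol for the barrier in electronic energy above the minimum at the reactant end of the path at B3LYP-D3(BJ)/def2-SVP in the gas phase came out 19.3 kcal/mol too low.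

Where on the path is that top? The transition state lies at 54% of the stretch of the path in which the bonds change. On its position, the blind forecast that the transition state would be central holds: judged by how far the bond changes have come, the transition state is central.

Beyond the top the thing to watch is the old bond from C6 to the oxygen, and how the new one to C5 stands beside it: at 77% of the stretch of the path in which the bonds change the electronic energy at B3LYP-D3(BJ)/def2-SVP in the gas phase is 50.6 kcal/mol above the minimum at the reactant end of the path, with C5-O3 at 1.55 Å (bond order 0.81), C6-O3 at 1.88 Å (0.28).

Do the two carbon-oxygen bonds change side by side? The calculation locates a midpoint for each: C5-O3 is half changed at 48% of the stretch of the path in which the bonds change, and C6-O3 is half changed at 62% of that stretch. Now the sequence: the blind forecast that the two bonds would change together along the path has the numbers leaning against it: they put the forming C5-O3 bond ahead, though not by enough on every measure for a firm call.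

Is there any pause along the way? The forecast that the path would run in one stage holds: along the path the bonds change in one stage.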